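Question: for the step `C=[C:7]=[C:5](C)[N:6]=[CH2:1].[H]/N=[CH:8]\N>>[H]/N=[C:8](\N)[C:7](=C)/[C:5](C)=[N:6]\[CH3:1]`, how does the barrier move when the level of theory is changed while the geometries are kept?

The bonds change within a ring of six reacting atoms at the saddle point: C1, N6, C5, C7, C8 and H8. Read round that ring from the drawn structures. In `C=[C:7]=[C:5](C)[N:6]=[CH2:1]` the methylene carbon C1 is doubly bonded to N6, N6 is singly bonded to C5, and C5 is doubly bonded to the central allene carbon C7. In `[H]/N=[CH:8]\N` the carbon C8 carries H8, an amino group and an imine nitrogen. Two bonds form and one breaks. C8-C7 forms and joins the two molecules. C1-H8 forms, which turns the methylene end into a methyl group on N6. C8-H8 breaks. Along the chain between the two ends, C1-N6 drops to a single bond, C5-N6 rises to a double bond, and C5-C7 drops to a single bond. The product is `[H]/N=[C:8](\N)[C:7](=C)/[C:5](C)=[N:6]\[CH3:1]`, an open chain.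

The saddle point and the minima on both sides were optimised at B3LYP-D3(BJ)/def2-SVP in the gas phase; every other level enters as a single point on those geometries. What is open is this: which way does each change of level move the barrier, and by how much? What does the dispersion term contribute?

Throughout this answer, energies are given in electronic energy at B3LYP-D3(BJ)/def2-SVP in the gas phase, unless something else is named, and a barrier is counted from the separated molecules.

The shifts come before the barriers, beginning with the dispersion term, since leaving it out is the change that stays with the same name and basis set. In this calculation, at B3LYP-D3(BJ)/def2-SVP, in electronic energy, the D3(BJ) dispersion term lowers the barrier, counted from the separated molecules, by 8.1 kcal/mol. Next the change to another name and another basis set: set against B3LYP-D3(BJ)/def2-SVP, M06-2X/def2-TZVP//B3LYP-D3(BJ)/def2-SVP raises the barrier, counted from the separated molecules, by 7.3 kcal/mol, both in electronic energy in the gas phase. For the remaining level, set against B3LYP-D3(BJ)/def2-SVP, ωB97M-V/def2-TZVP//B3LYP-D3(BJ)/def2-SVP raises the barrier, counted from the separated molecules, by 7.8 kcal/mol, both in electronic energy in the gas phase.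

Now the barriers themselves. The geometry's own level yields a 29.1 kcal/mol barrier in electronic energy above the separated molecules at B3LYP-D3(BJ)/def2-SVP in the gas phase. With the dispersion term left out, the computed value is a 37.2 kcal/mol barrier in electronic energy above the separated molecules at B3LYP/def2-SVP//B3LYP-D3(BJ)/def2-SVP in the gas phase. The next single point returns a 36.4 kcal/mol barrier in electronic energy above the separated molecules at M06-2X/def2-TZVP//B3LYP-D3(BJ)/def2-SVP in the gas phase. The remaining single point comes to a 36.9 kcal/mol barrier in electronic energy above the separated molecules at ωB97M-V/def2-TZVP//B3LYP-D3(BJ)/def2-SVP in the gas phase.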